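`C[O:1][C:3](=O)/[C:5](C)=[CH:2]\C`

Let us put the bond changes on the board. C2-O1 forms. C3-O1 breaks. Those are the two changes that the drawings show as made and unmade, and around them the double bonds move. C5-C2 is drawn double in the reactant and drops to a single bond in the product. C3-C5 is drawn single in the reactant and rises to a double bond in the product.

Here is the reactant, `C[O:1][C:3](=O)/[C:5](C)=[CH:2]\C`. O1 carries a methyl group and is bonded to C3, the carbonyl carbon of the ester group. C3 is bonded to C5, which bears a methyl group, and C5 is doubly bonded to C2, which bears a hydrogen and a methyl group. Here is the product, `C[O:1][CH:2](C)[C:5](C)=[C:3]=O`. The methoxy oxygen now stands on C2, and C3 keeps its own oxygen while it is doubly bonded to C5. So the methoxy group travels from one end of a chain of three carbons to the other end, and nothing else leaves or joins the molecule.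

We count the atoms that take part: O1, C3, C5 and C2. With the old bond and the new bond both drawn in, these four atoms close a ring, and the transition state has that ring of four atoms.

What do we want to learn as we walk along the path? Where does the transition state lie between the two ends? How long are the two bonds to O1 at the points we stop at, and what are their bond orders there? How high is the climb?

We need two conventions on the board. On energies, what follows is electronic energy at B3LYP-D3(BJ)/def2-SVP in the gas phase wherever nothing else is named, with each barrier counted from the minimum at the reactant end of the path. On bonding, by bond order is meant the Wiberg bond order in the IAO basis.

We begin near the reactant end and look at O1: how close it stands to C2, and how it is still held by C3. The calculation gives a point where, 2% into the stretch of the path in which the bonds change, the electronic energy at B3LYP-D3(BJ)/def2-SVP in the gas phase stands at 33.4 kcal/mol above the minimum at the reactant end of the path; C2-O1 is 2.34 Å long (bond order 0.04), C3-O1 is 1.40 Å long (0.98).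

Next we ask for the top of the path. As the calculation places it, the transition state lies at 40% of the stretch of the path in which the bonds change. On the same question, judged by how far the bond changes have come, the transition state is central.

We walk on beyond the top and look at the same two distances again, the one from O1 to C2 and the one from O1 to C3, each with its bond order. The calculation gives a point where, 50% into the stretch of the path in which the bonds change, the electronic energy at B3LYP-D3(BJ)/def2-SVP in the gas phase stands at 60.3 kcal/mol above the minimum at the reactant end of the path; C2-O1 is 1.73 Å long (bond order 0.66), C3-O1 is 1.66 Å long (0.54).

Does the path pause anywhere on the way, at a minimum between the two ends? According to the calculation, the path has a single stage.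

That leaves the height of the climb. For the path itself the calculation gives a barrier of 63.2 kcal/mol in electronic energy above the minimum at the reactant end of the path at B3LYP-D3(BJ)/def2-SVP in the gas phase. On the same geometries, the second calculation gives a barrier of 64.6 kcal/mol in electronic energy above the minimum at the reactant end of the path at ωB97M-V/def2-TZVP//B3LYP-D3(BJ)/def2-SVP in the gas phase.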